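Let us put the step on the board: `c1c(c2c(cc1C)N(C[C:7]#[CH:1])[C@@]13N(C(=O)OC)CC[C@]23C(CCCC1)=C)C.[N:8](C1CCCCC1)=[N+:2]=[N-:5]>>C1CC(=C)[C@]23c4c(C)cc(cc4N([C@@]3(N(CC2)C(OC)=O)CC1)C[c:7]1[n:5][n:2][n:8]([cH:1]1)C1CCCCC1)C`. We read the groups off the drawing. C1 is the terminal alkyne carbon and carries one hydrogen. Its partner in the triple bond, C7, carries a methylene group, and that methylene is bonded to a ring nitrogen of the polycyclic substrate. In the azide, N8 carries the cyclohexyl ring, N2 is the central nitrogen and N5 is the terminal one.

Read left to right, the step is a cycloaddition of an azide to a terminal alkyne that gives the 1,4-triazole.

We draw two new bonds, C1-N8 and C7-N5. What do the drawings suggest? The forecaster saw the drawings, the bonds that change, the method and what was asked, but no number. The forecaster reasoned that the lone pair of the amine nitrogen would be tied up with the aryl ring, so the methylene should provide little activation. The forecaster expected the cost of bending the azide and the alkyne to dominate the barrier. It concluded that the barrier would be that of an unactivated azide and alkyne pair. The forecaster reasoned that the unhindered terminal carbon would approach more closely, so C1-N8 should be the shorter forming bond. It expected C7-N5 at the substituted C7 to be the longer one. Behind the geometries and energies stands OrbMol v2 (a neural network potential). The potential was fitted to ωB97M-V with def2-TZVPD. A small network trained on like steps at the potential's target DFT level corrected both geometries and energies.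

Now we turn to the saddle point and its geometry. In the optimised structure, C7-N5 at the saddle point, 2.10 Å, is shorter than C1-N8, 2.17 Å. The guess that C1-N8 would be the shorter forming bond did not hold. The blind guess of 2.15 Å for C1-N8 at the saddle point is 0.02 Å shorter than the calculated value. The forecast of 2.22 Å for C7-N5 is 0.12 Å longer than the calculated value. For comparison, the computation finds C1-N8 of length 1.35 Å at the product end of the path and C7-N5 at 1.35 Å at the product end of the path.

Next we ask how far the bonds have changed at the saddle point. GFN2-xTB yielded the Wiberg bond orders and the charges. The two new bonds stand at a C1-N8 bond order of 0.25 in the transition structure and a C7-N5 bond order of 0.28. Within the alkyne and the azide we find a C1-C7 bond order of 2.57, an N8-N2 bond order of 1.47 and an N2-N5 bond order of 2.05.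

Which partner gives electrons? The substrate has given up electron density at the saddle point, and the cyclohexyl azide has taken up electron density at the saddle point.

How high is the saddle point, then? Barriers count from the complex of both partners, in gas-phase electronic energy. The calculation yields a barrier of 23.3 kcal/mol. The blind forecast of 22.0 kcal/mol for the barrier lies 1.3 kcal/mol under the calculated value. For the whole step, we write down a reaction energy of -71.7 kcal/mol from start to end of the path. Only one starting conformer and arrangement of the partners was followed.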